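Take `C[C:5]([CH:9]=[CH2:3])=[CH2:2].C/[N:1]=[CH:8]/c1ccncc1>>C[C:5]1=[CH:9][CH2:3][N:1](C)[C@@H:8](c2ccncc2)[CH2:2]1`: C2-C8 and C3-N1 are the two new bonds that have to be made. Alongside them, C8-N1, C2-C5 and C9-C3 each drop to a single bond, and C5-C9 rises to a double bond. As drawn, from left to right, this step is a hetero-Diels-Alder reaction of a diene with a heterodienophile.

What has to be known before any barrier is trusted? The first thing is where the structures came from. The saddle point and the minima on both sides were optimised at B3LYP-D3(BJ)/def2-SVP, and each of the other levels here is a single point on those geometries. At the saddle point the reacting atoms form a ring of six atoms, and the shape is endo. Unless something else is named, barriers are counted from the separated molecules and given in electronic energy, in the gas phase, at B3LYP-D3(BJ)/def2-SVP.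

A sceptic then asks two things. How far does the barrier differ from one level to another, and in which direction?

Begin with a method taken with a small basis set. With B3LYP-D3(BJ)/def2-SVP as the reference, M06-2X/6-31G(d)//B3LYP-D3(BJ)/def2-SVP gives a barrier, counted from the separated molecules, that is 2.5 kcal/mol higher, in electronic energy in the gas phase. And what of that same method with another basis set? With B3LYP-D3(BJ)/def2-SVP as the reference, M06-2X/6-311+G(d,p)//B3LYP-D3(BJ)/def2-SVP gives a barrier, counted from the separated molecules, that is 3.4 kcal/mol higher, in electronic energy in the gas phase. The next level keeps the basis set of the reference and changes the method. With B3LYP-D3(BJ)/def2-SVP as the reference, ωB97X-D/def2-SVP//B3LYP-D3(BJ)/def2-SVP gives a barrier, counted from the separated molecules, that is 3.3 kcal/mol higher, in electronic energy in the gas phase. The remaining level changes both method and basis set. With B3LYP-D3(BJ)/def2-SVP as the reference, ωB97M-V/def2-TZVP//B3LYP-D3(BJ)/def2-SVP gives a barrier, counted from the separated molecules, that is 6.4 kcal/mol higher, in electronic energy in the gas phase.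

Shifts alone leave open how high the saddle point stands. What are the barriers themselves, level by level? The reference calculation gives a barrier of 17.0 kcal/mol in electronic energy above the separated molecules at B3LYP-D3(BJ)/def2-SVP in the gas phase. Next in the same order stands a barrier of 19.5 kcal/mol in electronic energy above the separated molecules at M06-2X/6-31G(d)//B3LYP-D3(BJ)/def2-SVP in the gas phase. Its partner with the other basis set comes out as a barrier of 20.4 kcal/mol in electronic energy above the separated molecules at M06-2X/6-311+G(d,p)//B3LYP-D3(BJ)/def2-SVP in the gas phase. The computed value for the next method is a barrier of 20.3 kcal/mol in electronic energy above the separated molecules at ωB97X-D/def2-SVP//B3LYP-D3(BJ)/def2-SVP in the gas phase. The list closes with a barrier of 23.4 kcal/mol in electronic energy above the separated molecules at ωB97M-V/def2-TZVP//B3LYP-D3(BJ)/def2-SVP in the gas phase.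

What about the other end of the path, taken in the same order? The reference structures yield a -32.0 kcal/mol reaction energy in electronic energy between the separate, relaxed molecules of the two sides at B3LYP-D3(BJ)/def2-SVP in the gas phase. Then come a -37.1 kcal/mol reaction energy in electronic energy between the separate, relaxed molecules of the two sides at M06-2X/6-31G(d)//B3LYP-D3(BJ)/def2-SVP in the gas phase and a -33.6 kcal/mol reaction energy in electronic energy between the separate, relaxed molecules of the two sides at M06-2X/6-311+G(d,p)//B3LYP-D3(BJ)/def2-SVP in the gas phase. The remaining two values are a -39.9 kcal/mol reaction energy in electronic energy between the separate, relaxed molecules of the two sides at ωB97X-D/def2-SVP//B3LYP-D3(BJ)/def2-SVP in the gas phase and a -33.4 kcal/mol reaction energy in electronic energy between the separate, relaxed molecules of the two sides at ωB97M-V/def2-TZVP//B3LYP-D3(BJ)/def2-SVP in the gas phase.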